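`COC[N:3]=[N+:8]=[N-:2].Fc1ccccc1[C:4]#[CH:6]>>COC[n:3]1[n:8][n:2][c:4](-c2ccccc2F)[cH:6]1`

`C[N:3]=[N+:8]=[N-:2].Fc1ccccc1[C:4]#[CH:6]>>C[n:3]1[n:8][n:2][c:4](-c2ccccc2F)[cH:6]1`

Read from left to right, both reactions drawn here are of one class: each is a 1,3-dipolar cycloaddition of an azide to an alkyne.

Both reactions share one alkyne: a benzene ring that carries a terminal ethynyl group and, on the adjacent ring carbon, a fluorine atom. C4 is the alkyne carbon bonded to that ring, and C6 is the terminal alkyne carbon, which bears a hydrogen. Both also share the azide chain of three nitrogen atoms, drawn with a positive formal charge on the central atom N8 and a negative formal charge on the terminal atom N2; N3 is the nitrogen at the other end, the one that carries the organic group. In each reaction two bonds form: N3-C6 and N2-C4. They join the two ends of the azide chain to the two alkyne carbons, which closes a ring of five atoms: N3, N8, N2, C4 and C6. No connection between atoms breaks, and no atom leaves either molecule. In the methoxymethyl member the azide is methoxymethyl azide, where N3 is bonded to a methylene carbon that bears an oxygen atom, and that oxygen carries a methyl group. In the methyl member the azide is methyl azide, where N3 is bonded to a methyl group. This group on N3 is the one difference between the members, and it stands directly on an atom that takes on a new bond. The products are triazoles: N3 bears the methoxymethyl or methyl group, C4 bears the fluorophenyl ring, and C6 keeps its hydrogen.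

Either member's barrier starts from the separated molecules; gaps of 1.0 kcal/mol or less are left uncalled; the kind of energy and the level stay the same throughout: electronic energy, at B3LYP-D3(BJ)/def2-SVP; the energies in both media rest on the geometries optimised in the gas phase.

The barriers in the gas phase are 13.8 kcal/mol for the methoxymethyl member and 14.9 kcal/mol for the methyl member: the methoxymethyl member has the lower one, by 1.1 kcal/mol.

In a conductor-like polarizable continuum model of toluene, the methoxymethyl member has a barrier of 14.7 kcal/mol and the methyl member one of 15.7 kcal/mol; at 1.0 kcal/mol apart the two are too close to call.

Set against the gas phase, the conductor-like model of toluene moves the methoxymethyl member's barrier by +0.9 kcal/mol and the methyl member's by +0.8 kcal/mol: the gap (the methyl member's barrier less the methoxymethyl member's) goes from +1.1 kcal/mol to +1.0 kcal/mol and so moves by 0.1 kcal/mol.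

Across 420 counted pairs of 327 reactions in this class, the sizes of the moves have these medians: 1.2 kcal/mol for a barrier, 0.2 kcal/mol for a gap; for eight of ten gaps the move is 0.5 kcal/mol or less; where the gap is called in the gas phase, in 226 pairs, the order holds in the conductor-like model of toluene in 201, turns in none and is too close to call in 25; the count holds this pair too.

Turning to a further pair of the class, the estimate of the gap in the conductor-like model of toluene is the gap in the gas phase, to within 0.5 kcal/mol in eight cases of ten; the barriers themselves move at least twice as far: 1.2 kcal/mol in the median against 0.2 kcal/mol; these numbers are on the change of medium alone, not on how true the continuum model is.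

For this pair the gap's move is 0.1 kcal/mol: within the 0.5 kcal/mol of eight in ten; the methoxymethyl member has the lower barrier in the gas phase; in the conductor-like model of toluene the two are too close to call.

How often such an estimate holds was counted on some computed cases of the class; for further cases it may hold less often.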